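`O=c1o[cH:6][c:5](C(F)(F)F)[cH:7][cH:2]1.FC(F)[C:8]#[CH:9]>>O=C1O[C@H:6]2[C:5](C(F)(F)F)=[CH:7][C@@H:2]1[CH:9]=[C:8]2C(F)F`

`C[c:5]1[cH:7][cH:2]c(=O)o[cH:6]1.FC(F)[C:8]#[CH:9]>>C[C:5]1=[CH:7][C@@H:2]2C(=O)O[C@H:6]1[C:8](C(F)F)=[CH:9]2`

One class holds both reactions shown: taken from left to right as drawn, either one is a Diels-Alder reaction of a 2-pyrone with an alkyne.

Both reactions have the same alkyne on the left-hand side, with a difluoromethyl group on C8 and a hydrogen on C9. Its partner in each is a six-membered ring of five carbons and one oxygen, with a carbonyl group next to that oxygen. In this ring C6 is bonded to the ring oxygen and C2 to the carbonyl carbon. The right-hand side of each reaction is a single molecule, a bridged bicyclic lactone. For both members the new bonds are C2-C9 and C6-C8, and no bond between two atoms breaks. C5-C6 and C2-C7 drop to single bonds, C7-C5 rises to a double bond, and C9-C8, a triple bond on the left-hand side, is a double bond on the right-hand side. C2 and C6 are now the bridgeheads, linked through the ring oxygen and carbonyl carbon, through C5 and C7, and through C8 and C9. The one group that is changed stands on C5: a trifluoromethyl group in the trifluoromethyl member, a methyl group in the methyl member. On each side of both reactions C5 is next to C6, which gains a new bond, and C7 lies between C5 and C2. C5 is itself an atom whose bonds change, and on the right-hand side it is a carbon of the C7-C5 double bond.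

Neither the kind of energy nor the medium changes: each number is an electronic reaction energy in the gas phase; at neither level is a structure relaxed again: reactants and products stand as optimised at B3LYP-D3(BJ)/def2-SVP; one definition serves both members: right-hand side less left-hand side, taken between the separate, relaxed molecules of the two sides; lower means further towards the negative; at 1.0 kcal/mol or less apart, two reaction energies are too close to call. At M06-2X/def2-TZVP the reaction energy of the trifluoromethyl member is -40.0 kcal/mol and that of the methyl member -42.0 kcal/mol, so that the methyl member lies 2.0 kcal/mol lower. Taken at ωB97M-V/def2-TZVP, the reaction energy is -44.5 kcal/mol in the trifluoromethyl member's case and -46.6 kcal/mol in the methyl member's: a difference of 2.1 kcal/mol, and the methyl member lies lower. On paper, the methyl member's reaction forwards and the trifluoromethyl member's backwards add up to an exchange, whose energy is the methyl member's reaction energy less the trifluoromethyl member's. Between M06-2X/def2-TZVP and ωB97M-V/def2-TZVP the shifts in reaction energy are -4.5 kcal/mol for the trifluoromethyl member, -4.6 kcal/mol for the methyl member; the difference between the two changes by 0.1 kcal/mol, from -2.0 kcal/mol to -2.1 kcal/mol. In this class, where 550 pairs of 320 reactions are counted, a pair's difference changes by a median of 0.5 kcal/mol, against 4.8 kcal/mol for a reaction energy alone, both as sizes; in eight pairs out of ten the change is 0.8 kcal/mol or less; a lower member is named at M06-2X/def2-TZVP in 435 pairs; at ωB97M-V/def2-TZVP that member stays lower in 402, gives way in none, and the call is too close in 33; this pair was itself counted for the class. For one more pair from the class, estimate the difference at ωB97M-V/def2-TZVP by the one at M06-2X/def2-TZVP; eight times out of ten the two lie within 0.8 kcal/mol; the ranking is kept in 402 of 435 ranked pairs; a difference changes by 0.5 kcal/mol in the median, a reaction energy on its own shifts by 4.8 kcal/mol: at least twice as much; the 0.8 kcal/mol reflects how the differences scatter, not how accurate either level is. This pair's own difference changes by 0.1 kcal/mol between the two settings, within the rule's 0.8 kcal/mol; at M06-2X/def2-TZVP as at ωB97M-V/def2-TZVP, the lower reaction energy belongs to the methyl member.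

How often such an estimate holds was counted on some computed cases of the class; for further cases it may hold less often.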